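Notes for later, one step: `C1CC12[CH:8]=[CH:3][CH:5]=[CH:4]2.FC(F)C[CH:2]=[O:6]>>FC(F)C[C@@H:2]1[C@H:8]2C3(CC3)[C@H:4]([CH:5]=[CH:3]2)[O:6]1`.

On seeing the structures the forecaster reasoned that the polarized carbonyl would keep the two new bonds from forming in step. The step drawn here, read from left to right, is a hetero-Diels-Alder reaction of a diene with a heterodienophile. Partner A is `[CH:3]1=[CH:8]C2([CH:4]=[CH:5]1)CC2`, which bears C3, C4, C5 and C8, and partner B is `[O:6]=[CH:2]CC(F)F`, which bears C2 and O6.

Reading the drawing comes next. C8 and C4 are the ends of the diene, and both are joined to the spiro carbon that carries the cyclopropane ring. C2 is the carbonyl carbon and O6 is its oxygen. C2 bears a methylene, and the two fluorines both stand on the terminal carbon of that chain. Two bonds form, C8-C2 and C4-O6. C3-C5 rises to a double bond, while C8-C3, C5-C4 and C2-O6 each drop to a single bond. In the product O6 links C2 and C4, and the cyclopropane is drawn unchanged. The reacting atoms form a ring of six atoms at the transition state, on an endo path.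

The forecaster argued that C2 would be the electrophilic end, sharpened by the inductive pull of the difluoroethyl group, and that C8 would be the nucleophilic end of the diene. It expected C8-C2 to be the tighter contact at the transition state and C4-O6 to stay clearly looser. The forecaster pictured the oxygen only beginning to engage C4 at that point. The forecaster reasoned that an unactivated aldehyde with no Lewis acid would be a poor dienophile. It thought the difluoroethyl group and the locked diene should help somewhat, but that they should leave the aldehyde a poor partner all the same. It judged that a modest energy release and the bonding at the carbon end should put the transition state in a central place on the path.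

Now the calculation. The path runs in one stage. The optimised structure has a C8-C2 distance of 1.93 Å at the transition state; the forecast of 2.05 Å for C8-C2 came out 0.12 Å too long, which counts as a hit. The same bond ends at a C8-C2 distance of 1.57 Å at the product end of the path.

Over on the oxygen side, the computed structure carries a C4-O6 distance of 2.10 Å at the transition state. The forecast of 2.35 Å for C4-O6 came out 0.25 Å too long. That contact ends at a C4-O6 distance of 1.46 Å at the product end of the path.

Distances only go so far, so bonding gets its own look. Here by bond order is meant the Wiberg bond order in the IAO basis, by charge the IAO charge, at B3LYP-D3(BJ)/def2-SVP. The diene carbons carry a bond order of 1.47 for C3-C5 at the transition state, a bond order of 1.30 for C8-C3 and a bond order of 1.39 for C5-C4. The carbonyl has a bond order of 1.38 for C2-O6. The new contacts stand at a bond order of 0.53 for C8-C2 and a bond order of 0.32 for C4-O6. As progress, C8-C2 has covered 56% of the way to its product bond order. For the oxygen contact, C4-O6 has covered 36% of the way to its product bond order. Averaging the pair, the two forming bonds have made 46% of their change in bond order on average. Where on the path does that put the saddle point? The blind forecast that the transition state would be central holds: the transition state is central.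

Energies now. Unless a sentence says otherwise, the setting, unless another is named: electronic energy, ωB97M-V/def2-TZVP//B3LYP-D3(BJ)/def2-SVP, the gas phase, with a barrier measured from the separated molecules. On the frontier orbitals, the gap from the HOMO of partner B to the LUMO of partner A at B3LYP-D3(BJ)/def2-SVP, 6.9 eV, is larger than the gap from the HOMO of partner A to the LUMO of partner B at B3LYP-D3(BJ)/def2-SVP, 4.6 eV. The climb has a distortion side and an interaction side: the 23.1 kcal/mol of electronic energy to distort partner A, the 18.2 kcal/mol of electronic energy to distort partner B and the electronic interaction energy of -24.4 kcal/mol between them add up to the barrier of 16.9 kcal/mol in electronic energy above the separated molecules at B3LYP-D3(BJ)/def2-SVP in the gas phase. Continuum solvent is worth one look: at B3LYP-D3(BJ)/def2-SVP, in electronic energy, the SMD (solvation model based on density) continuum model of acetonitrile in place of the gas phase raises the barrier, counted from the separated molecules, by 2.5 kcal/mol. The toluene counterpart runs like this: at B3LYP-D3(BJ)/def2-SVP, in electronic energy, the SMD (solvation model based on density) continuum model of toluene in place of the gas phase raises the barrier, counted from the separated molecules, by 1.7 kcal/mol. For the whole step the calculation lands on a reaction energy of -10.6 kcal/mol at ωB97M-V/def2-TZVP//B3LYP-D3(BJ)/def2-SVP in the gas phase, in electronic energy, between the separate, relaxed molecules of the two sides.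

Last comes the height of the climb, functional by functional. With the saddle point and the minima on both sides kept as optimised at B3LYP-D3(BJ)/def2-SVP, the barrier in electronic energy above the separated molecules in the gas phase comes to 16.9 kcal/mol at B3LYP-D3(BJ)/def2-SVP, 16.2 kcal/mol at PBE0-D3(BJ)/def2-TZVP, 18.9 kcal/mol at ωB97X-D/def2-SVP, 21.8 kcal/mol at ωB97X-D/def2-TZVP and 19.8 kcal/mol at ωB97M-V/def2-TZVP. The blind forecast of 26.0 kcal/mol for the barrier in electronic energy above the separated molecules at ωB97M-V/def2-TZVP//B3LYP-D3(BJ)/def2-SVP in the gas phase came out 6.2 kcal/mol too high.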